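`Br[C:9]#[N+:4][O-:1].CC/[CH:3]=[CH:6]\C`

The ring of atoms in which the bonds change has five members at the saddle point, O1, N4, C9, C3 and C6, in the reaction `Br[C:9]#[N+:4][O-:1].CC/[CH:3]=[CH:6]\C>>CC[C@H:3]1[C:9](Br)=[N:4][O:1][C@H:6]1C`. The step drawn here, read from left to right, is a 1,3-dipolar cycloaddition of a nitrile oxide to an alkene.

Notes to self, going round the structures one at a time. The left-hand molecule is a short chain of three heavy atoms: C9 is triply bonded to N4, and N4 is singly bonded to O1. N4 carries the formal plus charge and O1 the formal minus charge. The one substituent on this chain is a bromine atom, which sits on C9, and C9 bears no hydrogen.

The other molecule is an open-chain alkene of five carbons, drawn cis, with the ethyl and methyl groups on the same side of the double bond. That double bond is C3-C6. C3 bears the ethyl group and one hydrogen. C6 bears the methyl group and one hydrogen. Each alkene carbon therefore carries exactly one alkyl group, and the two groups differ by one methylene unit.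

Now the bonds, read from the labels. Two new bonds form: C9-C3 joins the bromine-bearing carbon to the ethyl-bearing carbon, and O1-C6 joins the oxygen to the methyl-bearing carbon. No bond is drawn as broken, no atom leaves, and the product holds every atom of both molecules. C9-N4 is a triple bond on the left and a double bond on the right. C3-C6 drops to a single bond. O1-N4 is drawn single on both sides, so the drawing alone says nothing of change there.

The product is a neutral ring of five atoms, with the oxygen and nitrogen side by side and the formal charges gone. Going round it: O1, N4, C9, C3, C6, and back to O1. The bromine stays on C9, which is now a ring carbon double-bonded to N4 and singly bonded to C3. C3 keeps its ethyl group and its hydrogen, and C6 keeps its methyl group and its hydrogen. Both are stereocentres as drawn, and C6 is now bonded to the ring oxygen.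

A bond's progress is the share made of its change in Wiberg bond order from end to end of the path; the energies, electronic, in the gas phase, at B3LYP-D3(BJ)/def2-SVP, count from the complex of the two partners. 10.4 kcal/mol is the barrier, -47.0 kcal/mol the reaction energy. The saddle point in numbers: C9-C3 2.30 Å (bond order 0.24) and O1-C6 2.44 Å (bond order 0.17). At the saddle point the two forming bonds have come 22% of their way on the mean; its class, 1,461 steps computed alike, has a median of 26%, with eight of ten from 21% to 31%: this step lies at the lower edge of that span, within a point of its end. Cut in two at their median reaction energy, -34.6 kcal/mol, these steps part so: the more downhill half has its saddle points at a median of 24%, the other half at 29%: in this class the bonds have come less far at the saddle points of the more downhill steps; this step is of the more downhill half. Three classes computed alike, in the order of their median reaction energies, each with that median and with the median of how far the bonds have come at its saddle points: this step's class, 1,461 steps: -34.6 kcal/mol, 26%; a transfer of two hydrogens from formic acid to a carbonyl group, drawn as one step, 66 steps: -17.7 kcal/mol, 42%; a loss of carbon dioxide from a 1,3,4-oxathiazol-2-one to a nitrile sulfide, 44 steps: +8.6 kcal/mol, 62%. Within 5 points of the median of this step's class: there lie eight of ten or more of its steps, and so much a next step of the class has to allow for; less far the more downhill that next step is. For steps of this kind the more reliable ωB97M-V/def2-TZVP puts the reaction energy about 10 kcal/mol lower than B3LYP-D3(BJ)/def2-SVP does, which would make it about -57 kcal/mol for this step. At ωB97M-V/def2-TZVP the median reaction energy for this step's class would be about -45 kcal/mol in place of -34.6 kcal/mol. At ωB97M-V/def2-TZVP the median reaction energy for the loss of carbon dioxide from a 1,3,4-oxathiazol-2-one to a nitrile sulfide would be about +18 kcal/mol in place of +8.6 kcal/mol.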